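Of the bonds to be made and broken in `COc1cccc([C:6]2=[C:2](C)[CH2:8][S@@:7](=O)[O:3][CH2:4]2)c1>>COc1cccc([C:6]([C:2](C)=[CH2:8])=[CH2:4])c1.O=[S:7]=[O:3]`, C8-S7 and C4-O3 are the two that break, and no pair of atoms that starts out apart becomes bonded. As drawn, from left to right, this step is a retro-hetero-Diels-Alder loss of sulfur dioxide from a sultine to a diene.

The reactant, `COc1cccc([C:6]2=[C:2](C)[CH2:8][S@@:7](=O)[O:3][CH2:4]2)c1`, is built around a six-membered ring that runs through C6, C2, C8, S7, O3 and C4 and closes by the bond between C4 and C6. The one carbon-carbon double bond of that ring is C2-C6. Sulfur carries the ring's two heteroatom links, to C8 on one side and to O3 on the other, and it also bears a further oxygen outside the ring, drawn with a double bond. The structure is drawn with a defined configuration at S7.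

The substituents stand on the two inner carbons of the four-carbon unit. C6 bears a phenyl ring, and that phenyl ring carries a methoxy group meta to its link with C6. C2 bears a methyl group. The two outer carbons carry no substituent: C8 is a methylene group between C2 and S7, and C4 is a methylene group between O3 and C6. Each of the two breaking bonds therefore joins a methylene carbon to a ring heteroatom, C8 to sulfur and C4 to oxygen.

In the products, C8-C2 rises to a double bond, C6-C4 rises to a double bond, and C2-C6 drops to a single bond. The diene `[CH2:8]=[C:2](C)[C:6](=[CH2:4])c1cccc(OC)c1` thus runs from the methylene end C8 through C2 and C6 to the methylene end C4, with the methyl group still on C2 and the methoxyphenyl group still on C6. On the other side, O3-S7 rises to a double bond, and `O=[S:7]=[O:3]` holds S7, O3 and the oxygen that was outside the ring. The defined configuration at S7 is gone in this bent, three-atom product. At the saddle point the reacting atoms form a ring of six atoms, and the shape of this transition state is endo.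

Counted from the minimum at the reactant end of the path, the energies are electronic, at B3LYP-D3(BJ)/def2-SVP in the gas phase; how far a bond has come is measured by the share made of its change in Wiberg bond order from end to end of the path. The barrier comes to 15.1 kcal/mol, the reaction energy to +3.9 kcal/mol. At the saddle point C8-S7 measures 2.20 Å (bond order 0.47) and C4-O3 measures 2.01 Å (bond order 0.38). On the mean the two breaking bonds have come 53% of their way at the saddle point; the 276 steps of its class computed alike show a median of 55%, eight of ten between 53% and 57%: this step lies at the lower edge of that span, within a point of its end. These steps split at their median reaction energy, +7.3 kcal/mol: the less uphill half has its saddle points at a median of 54%, the other half at 56%: in this class the bonds have come less far at the saddle points of the less uphill steps; this step is of the less uphill half. Its class beside two others computed alike, in the order of their median reaction energies; each gives that median and the median of how far the bonds have come at the saddle points: a 1,3-dipolar cycloaddition of a carbonyl oxide to an alkene, 105 steps: -52.4 kcal/mol, 21%; a 1,3-shift of boron from carbon to oxygen in an alpha-boryl ketone, 65 steps: -15.1 kcal/mol, 51%; this step's class, 276 steps: +7.3 kcal/mol, 55%. A next step of this step's class has 2 points to allow for around the class's median: eight of ten or more of its steps keep within that; less far the less uphill that next step is.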